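Start with what sits around the reacting atoms in `c1ccc(C[C@H:4]([O:2][CH:3]=[CH2:6])[CH:7]=[CH2:8])cc1`. O2 links two pieces. On one side it carries a vinyl group, C3 doubly bonded to the methylene end C6. On the other side it is bonded to C4, a carbon that bears a benzyl group, a hydrogen and a second vinyl group, C7 doubly bonded to the methylene end C8. C6 and C8 carry nothing but hydrogens. The phenyl ring is separated from C4 by a saturated carbon, and that stays so in the product `c1ccc(C/[CH:4]=[CH:7]/[CH2:8][CH2:6][CH:3]=[O:2])cc1`.

Going from one drawing to the other, C6-C8 forms and O2-C4 breaks. C3-O2 rises to a double bond, which gives the aldehyde, and C4-C7 rises to a double bond, which gives the new alkene. C6-C3 drops to a single bond, and C7-C8 drops to a single bond. The reacting atoms form a ring of six at the transition state, a chair.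

How high should the climb be? The forecaster reasoned that the benzyl group on C4 would weaken the breaking carbon-oxygen bond and would steady some positive character at that carbon. It expected the barrier to be somewhat under that of the unsubstituted parent ether. It also expected no penalty at the forming bond, since both end carbons are unsubstituted. For the reaction energy, the forecaster argued that trading a carbon-carbon double bond and a carbon-oxygen single bond for a carbonyl group and a carbon-carbon single bond should pay off strongly. It thought that the ring would add nothing on either side.

Now the convention for the energies: barriers are counted from the reactant at its lowest located minimum; unless something else is named they are given in electronic energy, in the gas phase, at ωB97M-V/def2-TZVP//B3LYP-D3(BJ)/def2-SVP. For this saddle point the calculation finds a barrier in electronic energy above the reactant at its lowest located minimum at ωB97M-V/def2-TZVP//B3LYP-D3(BJ)/def2-SVP in the gas phase that comes to 30.2 kcal/mol. On the height of the climb, the blind forecast of 27.0 kcal/mol for the barrier in electronic energy above the reactant at its lowest located minimum at ωB97M-V/def2-TZVP//B3LYP-D3(BJ)/def2-SVP in the gas phase came out 3.2 kcal/mol too low. Across the whole step the result is a reaction energy of -15.8 kcal/mol in electronic energy between the separate, relaxed molecules of the two sides at ωB97M-V/def2-TZVP//B3LYP-D3(BJ)/def2-SVP in the gas phase. The blind forecast of -20.0 kcal/mol for the reaction energy in electronic energy between the separate, relaxed molecules of the two sides at ωB97M-V/def2-TZVP//B3LYP-D3(BJ)/def2-SVP in the gas phase came out 4.2 kcal/mol too low.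

The same saddle point carries other numbers once the method is changed: with the saddle point and the minima on both sides kept as optimised at B3LYP-D3(BJ)/def2-SVP, the barrier in electronic energy above the reactant at its lowest located minimum in the gas phase comes to 23.7 kcal/mol at B3LYP-D3(BJ)/def2-SVP, 23.3 kcal/mol at B3LYP-D3(BJ)/def2-TZVP, 30.8 kcal/mol at M06-2X/6-31G(d), 29.7 kcal/mol at ωB97X-D/6-311+G(d,p) and 30.2 kcal/mol at ωB97M-V/def2-TZVP. Against the geometry's own method, in electronic energy in the gas phase, the change from B3LYP-D3(BJ)/def2-SVP to B3LYP-D3(BJ)/def2-TZVP//B3LYP-D3(BJ)/def2-SVP moves the barrier, counted from the reactant at its lowest located minimum, by 0.4 kcal/mol, which counts as about the same. Next, in electronic energy in the gas phase, the change from B3LYP-D3(BJ)/def2-SVP to M06-2X/6-31G(d)//B3LYP-D3(BJ)/def2-SVP raises the barrier, counted from the reactant at its lowest located minimum, by 7.2 kcal/mol. Likewise, in electronic energy in the gas phase, the change from B3LYP-D3(BJ)/def2-SVP to ωB97X-D/6-311+G(d,p)//B3LYP-D3(BJ)/def2-SVP raises the barrier, counted from the reactant at its lowest located minimum, by 6.0 kcal/mol.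

The surroundings come at the end. For the polar medium, going from the gas phase to the SMD (solvation model based on density) continuum model of acetonitrile at B3LYP-D3(BJ)/def2-SVP, in electronic energy, moves the barrier, counted from the reactant at its lowest located minimum, by 0.4 kcal/mol, which counts as about the same. For the aromatic one, going from the gas phase to the SMD (solvation model based on density) continuum model of toluene at B3LYP-D3(BJ)/def2-SVP, in electronic energy, moves the barrier, counted from the reactant at its lowest located minimum, by 0.6 kcal/mol, which counts as about the same.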